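Bonds form and break in `[H]/[N:2]=[N:7]/[N:12]=[C:6](O)O>>O[C:6]1(O)[N:12]=[N:7][NH:2]1`, the first reaction, and in `C[C:9](=[CH2:1])[NH:13][OH:8]>>C[C:9]([CH3:1])=[NH+:13][O-:8]`, the second reaction. The drawing of the first reaction has one bond that forms and none that breaks. The new bond is C6-N2, and it joins the two ends of an open chain. That chain runs N2, N7, N12, C6: three nitrogens in a row and then a carbon that carries two hydroxyl groups. N2 is the nitrogen at the free end and bears a hydrogen. Along N2, N7, N12, C6 the drawn bonds run double, single, double on the left and single, double, single on the right, and C6-N2 closes the chain into a ring of four atoms. Three further bonds change order, and all three stay in place as bonds. C6-N12 drops to a single bond, N7-N2 drops to a single bond, and N12-N7 rises to a double bond. The reactant holds two double bonds in its chain; the product holds one, between N12 and N7, inside the ring. C6 has three neighbours on the left and four on the right: the two hydroxyl oxygens, N12 and N2. N2 goes from two neighbours to three, while N7 and N12 keep two each. Neither carbon-oxygen bond is among the bonds that change, and the hydrogen on N2 stays there, as does the hydrogen on each hydroxyl oxygen. No atom carries a formal charge on either side. What stands at the end and was absent at the start is a ring carbon with two hydroxyl groups, bonded to a ring nitrogen that bears a hydrogen; the nitrogen-nitrogen double bond lies opposite the new bond.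

The second reaction has one bond that forms and one that breaks, and both end at the same hydrogen, H8. O8-H8 breaks and C1-H8 forms. The reactant is an open molecule in which C9 carries a methyl group, the methylene end C1 and N13. C9 and C1 share a double bond. N13 bears a hydrogen of its own and a hydroxyl group, made up of O8 and H8. Read along C1, C9, N13, O8, the heavy atoms stay in the same sequence on both sides, with H8 at the O8 end on the left and at the C1 end on the right. The drawn bonds along that run go double, single, single on the left and single, double, single on the right. N13-C9 rises to a double bond and C9-C1 drops to a single bond. C1 has two hydrogens in the reactant and three in the product, so the methylene end has become a methyl group, and C9 now carries two methyl groups. N13 stays singly bonded to O8 and keeps its hydrogen. O8 ends with no hydrogen at all. The product carries formal charges absent from the reactant, a plus on N13 and a minus on O8, and the molecule as a whole stays neutral. Neither structure of the second reaction contains a ring.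

Side by side, the two drawings have features in common. Each shows one molecule turning into one molecule, with nothing lost and nothing added. Each changes four bonds, and each trades a double bond at one place in a run of heavy atoms for a double bond one position along. The differences start with the elements. The first reaction runs on three nitrogens, two oxygens and one carbon, six heavy atoms in all; the second on three carbons, one nitrogen and one oxygen, five heavy atoms in all. The first reaction is a ring closure: it ends with one double bond where it began with two. The second is a hydrogen shift: it ends with one double bond where it began with one, in a new place, and the skeleton stays open. The first reaction ends free of formal charges and the second ends with a plus and a minus on neighbouring atoms.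

Counting what changes in each drawing, one or more of the bonds that form or break in the second reaction end at a hydrogen atom, in the first reaction none does; both start from one molecule and end as one; the two are paired because their electronic barriers lie within 5.0 kcal/mol, their heavy atoms within three, they share no molecule and are not of one class. Three bonds to hydrogen stand in the reactant of the ring closure: one on N2 and one on each hydroxyl oxygen. Seven stand in the reactant of the hydrogen shift: three in the methyl group, two on C1, one on N13 and one on O8.

All barriers here stand at ωB97M-V/def2-TZVP on geometries from B3LYP-D3(BJ)/def2-SVP in the gas phase; each barrier is counted from the minimum at the reactant end of the path. Zero-point and thermal terms come from a frequency calculation at B3LYP-D3(BJ)/def2-SVP, at 298.15 K. For the first reaction, in kcal/mol: 30.9 in electronic energy, 29.7 with zero-point energy, 29.3 as an enthalpy, 30.3 as a free energy (harmonic, 1 atm), 30.2 as a free energy (low modes after Grimme, 1 M). The barrier of the second reaction, kind by kind, in kcal/mol: 27.5 (electronic energy), 24.5 (with zero-point energy), 24.1 (enthalpy), 24.9 (free energy, harmonic, 1 atm), 24.9 (free energy, low modes after Grimme, 1 M). Both drawings hold a single structure on the left of the arrow. Moving the standard state from 1 atm to 1 M leaves both free-energy barriers as they are: in each reaction one species goes in and one saddle point comes out. The low modes' treatment after Grimme moves the first reaction's barrier by about -0.2 and the second's by about 0.0 kcal/mol in the last step, apart from the standard state.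

In electronic energy the first reaction's barrier is the higher by 3.4 kcal/mol, in free energy (low modes after Grimme, 1 M) by 5.3 kcal/mol: the gap has grown by 1.9 kcal/mol. Step by step, the first reaction's barrier less the second's changes by +1.8 with zero-point energy, by 0.0 on the way to enthalpy, by +0.2 on the way to free energy and by -0.1 kcal/mol in the last step: together +1.9 kcal/mol, from +3.4 kcal/mol in electronic energy to +5.3 kcal/mol in free energy (low modes after Grimme, 1 M); a plus raises the first reaction's barrier against the second's. Of the four steps zero-point energy moves the gap most; in 74 of every 100 pairs of this kind (a hydrogen at the changing bonds in one reaction alone; both from one molecule to one) drawn as this one is, computed alike, in which one step leads at all, the same step leads. Adding zero-point energy moves the second reaction's barrier by -3.0 and the first reaction's by -1.2 kcal/mol: the second reaction's step is the lower by 1.8 kcal/mol. O8-H8 is the bond inside the hydroxyl group on N13 in the second reaction as drawn. In the optimised structures, above 2,500 cm-1 the first reaction has three modes in the reactant and three at the saddle point, the second seven and six; in both the first count equals the number of bonds to hydrogen atoms; the second reaction has one such mode fewer at its saddle point and one bond to hydrogen that breaks, O8-H8; the first reaction has none fewer and none that breaks. Across the first reaction's ring closure and the second reaction's hydrogen shift, the modes above 2,500 cm-1 move the first reaction's barrier by +0.2 and the second's by -5.4 kcal/mol: the second reaction's part is the lower by 5.6 kcal/mol; all other modes together move the first's by -1.4 and the second's by +2.4 kcal/mol. For the ring closure paired with the hydrogen shift, as in 79 of 100 pairs of this kind, the reaction with a hydrogen among the atoms whose bonds form or break has the lower zero-point step; this share is counted over all pairs of the kind, and asks only which zero-point step is the lower. The modes above 2,500 cm-1 are the stretches of the bonds to hydrogen; in the second reaction the hydrogen whose bond breaks has no such stretch at the saddle point, and that stretch's zero-point energy comes off the barrier; the modes above 2,500 cm-1 put 5.6 kcal/mol between the two zero-point steps, and all other modes together take back 3.8 kcal/mol of it.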